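What did the forecaster think on seeing `[C@]1(CC(N)=O)([OH:3])C(Nc2c1c(ccc2)OC)=O.n1(cc[n+:1]([C:2](=O)C)c1)C.[O-:9][C:7](=O)C(C)C>>C(N)(C[C@]1(C(=O)Nc2c1c(ccc2)OC)[O:3][C:2](=O)C)=O.CC(C)[C:7](=O)[OH:9].n1(c[n:1]cc1)C`? The forecaster had the drawings, the changing bonds, the method and what was asked, and no number. The forecaster pictured the reactants in the gas phase as a tightly bound ion pair. The forecaster reasoned that part of this binding would have to be given up, and that this would raise the barrier.

What could hold the barrier down? The forecaster judged the acyl imidazolium to be highly electrophilic. It reasoned that this should ease the attack on C2. And what might stand against that attack? The forecaster argued that O3 would be hampered as a tertiary centre flanked by the lactam carbonyl, the side chain and the aryl ring.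

What should become of the bond to the ring? The forecaster expected C2-N1 to be stretched beyond its ground-state value because the positively charged ring should be a superb leaving group. And the proton? The forecaster assumed that a free alkoxide would be much less stable than a carboxylate in the gas phase. It concluded that H3 should be in flight at the transition state, partly advanced toward O9 and nearer to O3.

Each of those thoughts needs a number before it can be weighed. In kind, the step is an acyl transfer from an acyl imidazolium ion to an alcohol, with a carboxylate taking the proton. OrbMol v2 (a neural network potential) produced both energies and geometries. The potential imitates ωB97M-V/def2-TZVPD. The electronic energies were corrected by a small network trained on related steps at the potential's target DFT level. Throughout, the measure is gas-phase electronic energy, from the path's first minimum; at the reactant end the molecules form one complex.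

What is the barrier? The calculation gives a barrier of 11.0 kcal/mol. The blind forecast of 13.0 kcal/mol for the barrier ended up 2.0 kcal/mol too high. What does the step yield overall? Next comes a reaction energy of -6.9 kcal/mol between the path's two minima, the products staying together as one complex. One conformer and arrangement of the partners was followed, and a lower one is not ruled out.

An energy says nothing about which atoms are bonded to which, so the geometry has to be asked separately. Before any bond is judged, one definition is needed: GFN2-xTB supplied the bond orders, of Wiberg's kind.

What is there of the new bond to the acetyl carbon? The optimised structures have an O3-C2 separation of 1.80 Å at the transition state and O3-C2 measuring 1.37 Å at the product end. Its strength at the saddle point has a number too, a bond order of 0.46 for O3-C2 at the saddle.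

What is left of the bond to the ring? The calculation assigns a bond order of 0.80 for C2-N1. The geometry then supplies C2-N1 measuring 1.45 Å at the path's reactant end and C2-N1 measuring 1.53 Å at the saddle. The guess of 1.63 Å for C2-N1 lay 0.10 Å too long.

That leaves the proton, and here three atoms must be checked, since a hydrogen has two oxygens to choose between. On the side of the isobutyrate, the computed structure carries a bond order of 0.70 for H3-O9 and a bond order of 1.24 for C7-O9. On the side of the substrate, the figure to set beside them is a bond order of 0.13 for O3-H3. Where exactly does H3 stand? The distance to O9 comes out as H3-O9 measuring 1.03 Å at the transition state. The distance to O3 has two values, O3-H3 measuring 1.01 Å at the start of the path and O3-H3 measuring 1.52 Å at the saddle. The forecast of 1.18 Å for O3-H3 lay 0.34 Å too short. Zero-point energy is left out of the electronic energies, and a hydrogen moves in this step. At the end of this path the imidazole has left the carbon; a shallow tetrahedral adduct on the way is not ruled out at the reference level.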